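`c1ccc(O/[CH:5]=[CH:7]/[CH2:8][O:6][C:9]#[N:2])cc1`

A phenoxy group sits on C5 and a cyanate group on C8 in the reaction as drawn, `c1ccc(O/[CH:5]=[CH:7]/[CH2:8][O:6][C:9]#[N:2])cc1>>c1ccc(O[C@H:5]([N:2]=[C:9]=[O:6])[CH:7]=[CH2:8])cc1`. As drawn, from left to right, this step is a [3,3]-sigmatropic rearrangement of an allylic cyanate or thiocyanate to an isocyanate or isothiocyanate. The left-hand structure, `[N:2]#[C:9][O:6][CH2:8]/[CH:7]=[CH:5]/Oc1ccccc1`, holds a chain of three carbons: C5, C7 and C8. C5 carries the phenoxy oxygen and one hydrogen, and a double bond, drawn trans, joins it to C7. C7 carries one hydrogen and links C5 to C8. C8 is a methylene carbon, and it bears O6, the oxygen of the cyanate group. From O6 the chain runs on to C9, and a triple bond joins C9 to the terminal nitrogen N2. The phenyl ring carries no further substituent, and none of its atoms is among the reacting atoms. Those are N2, C9, O6, C8, C7 and C5, and at the saddle point they form a ring of six atoms. N2-C5 is the new bond, joining the nitrogen end of the cyanate group to the carbon that bears the phenoxy group. O6-C8 breaks, which detaches the cyanate oxygen from the methylene carbon. C9-O6 rises to a double bond and N2-C9 drops to a double bond. C8-C7 rises to a double bond and C7-C5 drops to a single bond. The product, `[CH2:8]=[CH:7][C@@H:5]([N:2]=[C:9]=[O:6])Oc1ccccc1`, has an isocyanate group and a terminal vinyl group on C5. C5 now bears four different groups, hydrogen, the phenoxy oxygen, N2 and C7, and is drawn as a stereocentre of one configuration. Counted from the reactant at its lowest located minimum: electronic energies, gas phase, geometries from B3LYP-D3(BJ)/def2-SVP throughout. From B3LYP-D3(BJ)/def2-SVP to ωB97M-V/def2-TZVP this step's barrier goes from 10.2 kcal/mol to 14.2 kcal/mol: by +4.0 kcal/mol. That move has a median of +5.1 kcal/mol in its class (165 steps computed alike) and runs from +4.1 kcal/mol to +6.9 kcal/mol in eight of ten: this step lies under the lower end of that span. The barrier at B3LYP-D3(BJ)/def2-SVP with the class's median added came within 1.8 kcal/mol of the barrier at ωB97M-V/def2-TZVP in eight of ten or more of these steps: allow for as much on a next step of the class. Held against this step: the sum, 15.3 kcal/mol, lies 1.1 kcal/mol from the barrier at ωB97M-V/def2-TZVP, 14.2 kcal/mol: inside the allowance.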